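What has to be made and what has to be broken in `COC(=O)C[N+:7](=[CH2:1])[O-:4].CC(C)[C:2]#[CH:6]>>COC(=O)C[N:7]1[CH2:1][CH:6]=[C:2](C(C)C)[O:4]1`? Reading the labels, C1-C6 and O4-C2 are the two new bonds. C1-N7 drops to a single bond, and C6-C2 drops to a double bond. As drawn, no bond breaks outright. Which atoms carry what? N7 bears a positive formal charge and a methylene that carries the methyl ester group, O4 bears the negative charge, and C1 is a methylene end. On the other partner, C2 carries the isopropyl group and C6 a hydrogen. O4 thus ends up on the substituted alkyne carbon and C1 on the terminal one, so the product `COC(=O)C[N:7]1[CH2:1][CH:6]=[C:2](C(C)C)[O:4]1` holds a ring of five atoms: N7, C1, C6, C2 and O4.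

As drawn, from left to right, this step is a 1,3-dipolar cycloaddition of a nitrone to an alkyne.

Those are the drawn facts; what is still open? How high is the saddle point above the two starting molecules, how much energy lies between the two sides, and how far do those two figures differ from one level of theory to another?

The saddle point and the minima on both sides were optimised at B3LYP-D3(BJ)/def2-SVP, and every other level named below is a single point on those structures. For what comes next, here the level is B3LYP-D3(BJ)/def2-SVP in the gas phase, energies are told in electronic energy and a barrier is measured from the separated molecules, save where something else is named.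

What does the geometry's own level say? The calculation finds a barrier of 3.9 kcal/mol in electronic energy above the separated molecules at B3LYP-D3(BJ)/def2-SVP in the gas phase. Between the two sides it has a reaction energy that comes to -56.2 kcal/mol in electronic energy between the separate, relaxed molecules of the two sides at B3LYP-D3(BJ)/def2-SVP in the gas phase.

What does another level make of the structures already in hand? Here the climb comes out as a barrier of 12.0 kcal/mol in electronic energy above the separated molecules at B3LYP/6-31G(d)//B3LYP-D3(BJ)/def2-SVP in the gas phase. Set against B3LYP-D3(BJ)/def2-SVP, B3LYP/6-31G(d)//B3LYP-D3(BJ)/def2-SVP raises the barrier, counted from the separated molecules, by 8.1 kcal/mol; both barriers are in electronic energy in the gas phase. For the two sides, this level yields a reaction energy that comes to -49.7 kcal/mol in electronic energy between the separate, relaxed molecules of the two sides at B3LYP/6-31G(d)//B3LYP-D3(BJ)/def2-SVP in the gas phase.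

What does the next set of single points say? They give a barrier of 9.1 kcal/mol in electronic energy above the separated molecules at M06-2X/6-311+G(d,p)//B3LYP-D3(BJ)/def2-SVP in the gas phase. Set against B3LYP-D3(BJ)/def2-SVP, M06-2X/6-311+G(d,p)//B3LYP-D3(BJ)/def2-SVP raises the barrier, counted from the separated molecules, by 5.2 kcal/mol; both barriers are in electronic energy in the gas phase. The two sides stand at a reaction energy that comes to -54.5 kcal/mol in electronic energy between the separate, relaxed molecules of the two sides at M06-2X/6-311+G(d,p)//B3LYP-D3(BJ)/def2-SVP in the gas phase.

And the next? The answer is a barrier of 10.9 kcal/mol in electronic energy above the separated molecules at M06-2X/def2-TZVP//B3LYP-D3(BJ)/def2-SVP in the gas phase. Set against B3LYP-D3(BJ)/def2-SVP, M06-2X/def2-TZVP//B3LYP-D3(BJ)/def2-SVP raises the barrier, counted from the separated molecules, by 7.0 kcal/mol; both barriers are in electronic energy in the gas phase. Its account of the two sides is a reaction energy that comes to -53.3 kcal/mol in electronic energy between the separate, relaxed molecules of the two sides at M06-2X/def2-TZVP//B3LYP-D3(BJ)/def2-SVP in the gas phase.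

What is left? On the same structures the calculation arrives at a barrier of 9.8 kcal/mol in electronic energy above the separated molecules at ωB97M-V/def2-TZVP//B3LYP-D3(BJ)/def2-SVP in the gas phase. For the two sides there is a reaction energy that comes to -55.3 kcal/mol in electronic energy between the separate, relaxed molecules of the two sides at ωB97M-V/def2-TZVP//B3LYP-D3(BJ)/def2-SVP in the gas phase. Set against B3LYP-D3(BJ)/def2-SVP, ωB97M-V/def2-TZVP//B3LYP-D3(BJ)/def2-SVP raises the barrier, counted from the separated molecules, by 5.9 kcal/mol; both barriers are in electronic energy in the gas phase.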